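I start with the drawing: `O=[CH:5]O.N[NH:3]N>>[H][H].N[N:3](N)[C:5](=O)O`. On the left, C5 carries a doubly bonded oxygen, a hydroxyl group and H5. N3 is the middle nitrogen of a chain of three, with an amino group on each side and H3 as its third substituent. So the carbon and the middle nitrogen each hold exactly one hydrogen. On the right, those two hydrogens stand as a molecule of their own, and the carbon sits on the middle nitrogen. C5 keeps its doubly bonded oxygen and its hydroxyl group. N3 keeps both amino groups.

I write the changes down. C5-H5 breaks. N3-H3 breaks. N3-C5 forms. H3-H5 forms. That is two bonds lost and two gained. At the saddle point the reacting atoms form a ring of four atoms: N3, H3, H5 and C5.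

Now the open questions. How high is that saddle point? What is the reaction energy? How far do both numbers differ from one level to the next?

I settle the geometry now. The saddle point and the minima on both sides were optimised at B3LYP-D3(BJ)/def2-SVP. Every other level here is a single point on those geometries. What follows is electronic energy at B3LYP-D3(BJ)/def2-SVP in the gas phase wherever nothing else is named, with each barrier counted from the separated molecules.

I begin with the geometry's own level. The calculation finds a barrier in electronic energy above the separated molecules at B3LYP-D3(BJ)/def2-SVP in the gas phase that comes to 59.5 kcal/mol. For the whole step I note a reaction energy of -8.1 kcal/mol in electronic energy between the separate, relaxed molecules of the two sides at B3LYP-D3(BJ)/def2-SVP in the gas phase.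

Next I keep the basis set and change the method. I write down a barrier in electronic energy above the separated molecules at B3LYP/def2-SVP//B3LYP-D3(BJ)/def2-SVP in the gas phase that comes to 64.5 kcal/mol. Beside it goes a reaction energy of -5.6 kcal/mol in electronic energy between the separate, relaxed molecules of the two sides at B3LYP/def2-SVP//B3LYP-D3(BJ)/def2-SVP in the gas phase. Going from B3LYP-D3(BJ)/def2-SVP to B3LYP/def2-SVP//B3LYP-D3(BJ)/def2-SVP, in electronic energy in the gas phase, raises the barrier, counted from the separated molecules, by 5.1 kcal/mol.

Two levels remain, and both use another basis set. I take them one at a time. The saddle point now carries a barrier in electronic energy above the separated molecules at M06-2X/def2-TZVP//B3LYP-D3(BJ)/def2-SVP in the gas phase that comes to 67.6 kcal/mol. The two sides are separated by a reaction energy of -3.6 kcal/mol in electronic energy between the separate, relaxed molecules of the two sides at M06-2X/def2-TZVP//B3LYP-D3(BJ)/def2-SVP in the gas phase. Going from B3LYP-D3(BJ)/def2-SVP to M06-2X/def2-TZVP//B3LYP-D3(BJ)/def2-SVP, in electronic energy in the gas phase, raises the barrier, counted from the separated molecules, by 8.1 kcal/mol.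

On to the last level. Here I note a barrier in electronic energy above the separated molecules at ωB97M-V/def2-TZVP//B3LYP-D3(BJ)/def2-SVP in the gas phase that comes to 67.0 kcal/mol. The step ends with a reaction energy of -2.6 kcal/mol in electronic energy between the separate, relaxed molecules of the two sides at ωB97M-V/def2-TZVP//B3LYP-D3(BJ)/def2-SVP in the gas phase. Going from B3LYP-D3(BJ)/def2-SVP to ωB97M-V/def2-TZVP//B3LYP-D3(BJ)/def2-SVP, in electronic energy in the gas phase, raises the barrier, counted from the separated molecules, by 7.5 kcal/mol.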